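Which groups sit on the reacting atoms of this step, `C[c:1]1[cH:4][cH:9]c(=O)o[cH:8]1.C[C:7]#[C:6]Br>>C[C:1]1=[CH:4][C@@H:9]2C(=O)O[C@H:8]1[C:7](C)=[C:6]2Br`?

As drawn, from left to right, this step is a Diels-Alder reaction of a 2-pyrone with an alkyne.

The pyrone is `C[c:1]1[cH:4][cH:9]c(=O)o[cH:8]1`, a six-membered ring that holds one oxygen atom and a carbonyl group. Its reacting atoms are C9 and C8, and each carries one hydrogen. The carbonyl group sits next to C9, and the ring oxygen sits next to C8. A methyl group stands on C1, the ring carbon beside C8.

And on the other partner? The alkyne is `C[C:7]#[C:6]Br`. Its reacting atoms are C6, which bears the bromine atom, and C7, which bears a methyl group.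

What is new on the product side? Two molecules have become the single bicyclic lactone `C[C:1]1=[CH:4][C@@H:9]2C(=O)O[C@H:8]1[C:7](C)=[C:6]2Br`. C9-C6 forms, and C8-C7 forms. The bromine-bearing carbon is therefore bonded to C9, and the methyl-bearing alkyne carbon is bonded to C8.

What is gone? No bond breaks outright in the drawing; the changes lie in bond order. C6-C7 drops from a triple to a double bond. In the former pyrone ring, C9-C4 drops to a single bond, C1-C8 drops to a single bond, and C4-C1 rises to a double bond.

What joins the two ring-fusion atoms in the product? C9 and C8 are the bridgeheads, linked by three bridges of two atoms each: C4 and C1, C6 and C7, and the carbonyl carbon with the ring oxygen.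

The class is one in which two molecules become one; a reaction energy here is the product side's energy less the reactant side's, taken between the separate, relaxed molecules of the two sides; the level is B3LYP-D3(BJ)/def2-SVP in the gas phase, for geometries and harmonic frequencies too. This step's reaction energy is -43.3 kcal/mol in electronic energy and -39.5 kcal/mol with zero-point energy: a correction of +3.8 kcal/mol. Zero-point energy is what vibrations hold even at absolute zero; two molecules end as one, so free motion has turned into further vibrations, and the product side holds more zero-point energy. Class aside, over 22,029 computed steps in which two molecules become one, none larger than 28 non-hydrogen atoms, the median correction is +4.5 kcal/mol, four in five from +3.4 kcal/mol to +5.6 kcal/mol; for a step whose class is not counted, that gives: electronic reaction energy plus 4.5 kcal/mol, margin 1.1 kcal/mol. That count is mostly of cycloadditions, though, and a whole class of any kind can lie outside its margin. +4.1 kcal/mol is the median correction of 389 counted steps of this one class; four in five of them lie from +3.7 kcal/mol to +4.6 kcal/mol; this step's own correction lies inside that range. For a further step of the class: add 4.1 kcal/mol to its electronic reaction energy to obtain the one with zero-point energy; margin 0.5 kcal/mol, as far as that range reaches from the median; such a margin covers the correction alone and says nothing of how accurate either reaction energy is. Here the rule by the count of molecules yields -38.8 kcal/mol and the calculation -39.5 kcal/mol: a gap of 0.7 kcal/mol, inside that rule's margin of 1.1 kcal/mol. Worked with the class's median, -43.3 kcal/mol plus 4.1 kcal/mol comes to -39.2 kcal/mol, 0.3 kcal/mol from the computed -39.5 kcal/mol, inside the class's margin of 0.5 kcal/mol; on this step the class's rule is the closer of the two.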